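How high is the barrier of the step `[CH:7](N)CS(NNC(=O)/C=C/C(OCC)=O)(=O)=O.O(C([CH:2]=[CH2:9])=O)C>>N(C(=O)/C=C/C(OCC)=O)NS(=O)(=O)C[C@H:7](N)[CH2:9][CH:2]C(=O)OC`, and what reaction energy goes with it?

As drawn, the step is an addition of a carbon radical to an alkene that carries an acceptor group. One bond forms, C7-C9, and C9-C2 becomes single. C7, the radical carbon of the substrate, carries one hydrogen, the amino group and a methylene group, and that methylene group is joined to the sulfonyl group. C9 is the unsubstituted methylene end of the alkene in the methyl acrylate, and C2 bears the ester group. In the product C2 is the radical carbon, bonded to C9 and to the ester carbonyl carbon. The second alkene, in the substrate, is drawn unchanged on both sides.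

How far apart are C7 and C9 at the saddle point, and how long is C9-C2 there? For the alkene of the methyl acrylate the computed geometry has C9-C2 at 1.33 Å at the reactant end. Between the two reacting carbons the calculation yields a C7-C9 distance of 2.26 Å in the transition structure, beside C9-C2 of length 1.36 Å at the saddle point. The two bonds of the product appear as C7-C9 at 1.54 Å at the product end and C9-C2 at 1.48 Å in the path's last minimum.

What does that geometry cost in energy? On that question, counting starts at the partners' complex, in gas-phase free energy (low modes after Grimme, at 298 K and 1 atm). Behind energies and coordinates stands OrbMol v2, which is a neural network potential. In the calculation the addition has a barrier that comes to 10.7 kcal/mol. For the step as a whole, the computed result is a -8.7 kcal/mol reaction energy between the minima at either end. The start is one located arrangement of the partners, in one conformer, which need not be the lowest. The potential was built to copy ωB97M-V in def2-TZVPD.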